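Start with what you can read off the drawing. One partner is `[CH:5]#[N+:1][CH2-:4]`: C5 carries a single hydrogen and a triple bond to the positively charged N1, and C4, on the other side of N1, is a methylene end with the formal negative charge. The other partner is `C1C[CH:6]=[CH:3]O1`. Its ring has five atoms, one of them oxygen. C3 carries that ring oxygen directly, C6 has a ring methylene next to it, and a double bond joins C3 and C6.

What has to happen? Two bonds must form, and you have two ways to pair the ends. Path 1 is `[CH:5]#[N+:1][CH2-:4].C1C[CH:6]=[CH:3]O1>>C1C[C@@H:6]2[CH:5]=[N:1][CH2:4][C@@H:3]2O1`: C5-C6 forms and C4-C3 forms. Path 2 is `[CH:5]#[N+:1][CH2-:4].C1C[CH:6]=[CH:3]O1>>C1C[C@@H:6]2[CH2:4][N:1]=[CH:5][C@@H:3]2O1`: C5-C3 forms and C4-C6 forms. On both, C3-C6 drops to a single bond and N1-C5 drops to a double bond.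

What would you predict from the structures alone? The forecaster reasoned that C4 would carry the excess electron density and that C5 would be the electron-poor end. The forecaster reasoned that the ring oxygen would push density onto C6 and that C3 would stabilize developing positive character. The forecaster judged that pairing C5 with C6 and C4 with C3 would give the best polar match. The forecaster argued that path 2 would mismatch both polar interactions. The forecaster expected that path 1 would have the lower barrier.

What follows is electronic energy at ωB97M-V/def2-TZVP on geometries from B3LYP-D3(BJ)/def2-SVP in the gas phase, with each barrier counted from the separated molecules, wherever nothing else is named. On the barriers, the blind forecast that path 1 would have the lower barrier does not hold: the barrier in electronic energy above the separated molecules at ωB97M-V/def2-TZVP//B3LYP-D3(BJ)/def2-SVP in the gas phase on path 2, 9.8 kcal/mol, and that on path 1, 10.7 kcal/mol, are about the same.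

Now walk up to each saddle point. By bond order is meant the Wiberg bond order in the IAO basis, by charge the IAO charge, at B3LYP-D3(BJ)/def2-SVP. What does path 1 look like there? It shows lengths of 2.42 Å for C5-C6 and 2.42 Å for C4-C3 at the transition state of path 1. And how far has each new bond come? At the transition state of path 1, C4-C3 and C5-C6 are about equally far along.

Now path 2, with the pairing of the ends swapped. C4-C6 at the transition state of path 2, 2.40 Å, is shorter than C5-C3, 2.49 Å. How far has each new bond come here? C4-C6 and C5-C3 are about equally far along at the transition state of path 2. And where do the two saddle points sit along their paths? The transition state is early in both paths.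

Where do they differ in charge? Look at the methylene end. The charge on C4 at the transition state of path 1, -0.25 e, is more negative than that at the transition state of path 2, -0.21 e. At the carbon bearing the ring oxygen, the calculation has C3 with a charge of 0.02 e at the transition state of path 1 and C3 with a charge of 0.06 e at the transition state of path 2.

How far apart are the two barriers, then? The barrier in electronic energy above the separated molecules at ωB97M-V/def2-TZVP//B3LYP-D3(BJ)/def2-SVP in the gas phase of path 1 and that of path 2 lie 0.9 kcal/mol apart, which counts as about the same. So you stop here on the question of the fork: path 2 and path 1 lie too close to name a winner.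

What about the two products? The reaction energy in electronic energy between the separate, relaxed molecules of the two sides at ωB97M-V/def2-TZVP//B3LYP-D3(BJ)/def2-SVP in the gas phase on path 2, -75.6 kcal/mol, is higher than that on path 1, -76.8 kcal/mol.

Finally, the barrier in electronic energy above the separated molecules at B3LYP-D3(BJ)/def2-SVP in the gas phase on path 2, 6.8 kcal/mol, and that on path 1, 7.5 kcal/mol, are about the same.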